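`C1CC[CH:8]=[C:3]([CH:2]=[CH2:6])C1.[CH2:4]=[S:1]`

On the board we have two new bonds to make, C8-C4 and C6-S1, in this step: `C1CC[CH:8]=[C:3]([CH:2]=[CH2:6])C1.[CH2:4]=[S:1]>>C1CC[C@@H:8]2[C:3](=[CH:2][CH2:6][S:1][CH2:4]2)C1`. As drawn, from left to right, this step is a hetero-Diels-Alder reaction of a diene with a thiocarbonyl compound. Partner A is `[CH2:6]=[CH:2][C:3]1=[CH:8]CCCC1`, which bears C2, C3, C6 and C8, and partner B is `[CH2:4]=[S:1]`, which bears S1 and C4.

What else has to change in the drawing? C4-S1 drops to a single bond, C8-C3 drops to a single bond, C2-C6 drops to a single bond, and C3-C2 rises to a double bond. Now let us look around the reacting atoms. C8 and C3 both belong to the carbocycle of partner A. C8 carries one hydrogen, and C3 carries the open arm, with C2 bonded to C6. C6 is a methylene end, and C4 is the methylene carbon of partner B, double-bonded to S1. The drawn product holds two fused six-membered rings.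

So we have some questions for the saddle point. How far apart are the reacting atoms there? Which new bond has come further? Which partner gives electrons, and what does it cost to bend each one into shape?

Let us go to the saddle point, where the optimised structure has lengths of 2.29 Å for C8-C4 and 2.56 Å for C6-S1 at the transition state. For comparison, the product has C8-C4 at 1.55 Å at the product end of the path and C6-S1 at 1.86 Å. To gauge progress we need a scale, and the charges are IAO charges and the bond orders are of Wiberg's kind, in the IAO basis, at B3LYP-D3(BJ)/def2-SVP. On that scale we find a C8-C4 bond order of 0.32 at the transition state and a C6-S1 bond order of 0.29. Which bond has come further? C8-C4 and C6-S1 are about equally far along at the transition state. Where between the two ends do we stand? On average the two forming bonds stand at 27% of their change in bond order at the transition state, and the transition state is early. How many stages does the path have? The path has a single stage.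

Now, who gives electrons? Partner A has given up 0.17 e of charge at the transition state, and partner B has taken up 0.17 e of charge at the transition state. Next we turn to the frontier orbitals: the gap from the HOMO of partner A to the LUMO of partner B at B3LYP-D3(BJ)/def2-SVP, 3.5 eV, is smaller than the gap from the HOMO of partner B to the LUMO of partner A at B3LYP-D3(BJ)/def2-SVP, 5.6 eV.

We come to the energies, and here the level is PBE0-D3(BJ)/def2-TZVP//B3LYP-D3(BJ)/def2-SVP in the gas phase, energies are told in electronic energy and a barrier is measured from the separated molecules, save where something else is named. How high is the barrier? The calculation gives a barrier that comes to -0.1 kcal/mol in electronic energy above the separated molecules at PBE0-D3(BJ)/def2-TZVP//B3LYP-D3(BJ)/def2-SVP in the gas phase. Beside it stands a barrier that comes to 1.5 kcal/mol in electronic energy above the complex of the two partners at PBE0-D3(BJ)/def2-TZVP//B3LYP-D3(BJ)/def2-SVP in the gas phase. Counted from the separated molecules this barrier is negative: the two first bind to a complex 1.6 kcal/mol below them, and the saddle point still lies below where they started.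

What does bending each partner into shape cost? The electronic distortion energy of partner A at B3LYP-D3(BJ)/def2-SVP in the gas phase, 12.4 kcal/mol, is larger than that of partner B, 3.8 kcal/mol. Against that cost stands an electronic interaction energy of -16.5 kcal/mol between the two distorted partners at the transition state at B3LYP-D3(BJ)/def2-SVP in the gas phase.

Where does the step end? Its end point comes with a reaction energy of -51.6 kcal/mol in electronic energy between the separate, relaxed molecules of the two sides at PBE0-D3(BJ)/def2-TZVP//B3LYP-D3(BJ)/def2-SVP in the gas phase.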